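Which bonds have to change in `CCC[C:2]1=[C:9](Cl)[CH2:7][O:5][C:6](=O)[CH2:3]1>>CCC[C:2]([C:9](Cl)=[CH2:7])=[CH2:3].O=[C:6]=[O:5]`? Two bonds have to break: C3-C6 and C7-O5. Every other change happens between atoms that are already joined. C3-C2 rises to a double bond, C9-C7 rises to a double bond and O5-C6 rises to a double bond, while C2-C9 drops to a single bond. Now look at the ring you start from. C2, C9, C7, O5, C6 and C3 make a six-membered ring, with the propyl chain on C2 and the chlorine on C9. What comes out of it? C6 and O5 leave with the carbonyl oxygen as carbon dioxide, and C3, C2, C9 and C7 remain as the diene.

The step drawn here, read from left to right, is a retro-hetero-Diels-Alder loss of carbon dioxide from a 3,6-dihydro-2-pyranone to a diene.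

You have one set of geometries to work with. The saddle point and the minima on both sides were optimised at B3LYP-D3(BJ)/def2-SVP, and every other level is a single point on those geometries. That leaves you with three open questions. How high is the barrier at each level? What is the reaction energy at each level? And how far does each single point stand from the level of the geometry?

First, the convention for this case: unless something else is named, an energy here is an electronic energy at B3LYP-D3(BJ)/def2-SVP in the gas phase, and a barrier is counted from the reactant at its lowest located minimum. So how high is the climb? The calculation gives a 40.2 kcal/mol barrier in electronic energy above the reactant at its lowest located minimum at B3LYP-D3(BJ)/def2-SVP in the gas phase.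

Now for the single points, one functional after another and one basis set after another. What does each of them give for this saddle point? The series opens with a 49.0 kcal/mol barrier in electronic energy above the reactant at its lowest located minimum at M06-2X/6-31G(d)//B3LYP-D3(BJ)/def2-SVP in the gas phase. Next in line stands a 47.4 kcal/mol barrier in electronic energy above the reactant at its lowest located minimum at M06-2X/def2-TZVP//B3LYP-D3(BJ)/def2-SVP in the gas phase. The third single point gives a 45.7 kcal/mol barrier in electronic energy above the reactant at its lowest located minimum at PBE0-D3(BJ)/def2-SVP//B3LYP-D3(BJ)/def2-SVP in the gas phase. The fourth gives a 43.2 kcal/mol barrier in electronic energy above the reactant at its lowest located minimum at PBE0-D3(BJ)/def2-TZVP//B3LYP-D3(BJ)/def2-SVP in the gas phase. The series closes with a 44.9 kcal/mol barrier in electronic energy above the reactant at its lowest located minimum at ωB97X-D/def2-TZVP//B3LYP-D3(BJ)/def2-SVP in the gas phase.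

Turn now to the two ends of the step, the reactant on one side and the diene with carbon dioxide on the other. What lies between them? You begin with a reaction energy of 4.8 kcal/mol in electronic energy between the separate, relaxed molecules of the two sides at B3LYP-D3(BJ)/def2-SVP in the gas phase. The single points follow in the same order, opening with a reaction energy of 9.1 kcal/mol in electronic energy between the separate, relaxed molecules of the two sides at M06-2X/6-31G(d)//B3LYP-D3(BJ)/def2-SVP in the gas phase. Next you meet a reaction energy of 3.3 kcal/mol in electronic energy between the separate, relaxed molecules of the two sides at M06-2X/def2-TZVP//B3LYP-D3(BJ)/def2-SVP in the gas phase. The third entry is a reaction energy of 11.9 kcal/mol in electronic energy between the separate, relaxed molecules of the two sides at PBE0-D3(BJ)/def2-SVP//B3LYP-D3(BJ)/def2-SVP in the gas phase. The fourth is a reaction energy of 6.7 kcal/mol in electronic energy between the separate, relaxed molecules of the two sides at PBE0-D3(BJ)/def2-TZVP//B3LYP-D3(BJ)/def2-SVP in the gas phase. The last entry is a reaction energy of 2.0 kcal/mol in electronic energy between the separate, relaxed molecules of the two sides at ωB97X-D/def2-TZVP//B3LYP-D3(BJ)/def2-SVP in the gas phase.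

Back to the barrier, and to your third question. How far does each single point stand from the level of the geometry? Keep the same order. Set against B3LYP-D3(BJ)/def2-SVP, M06-2X/6-31G(d)//B3LYP-D3(BJ)/def2-SVP raises the barrier, counted from the reactant at its lowest located minimum, by 8.9 kcal/mol, both in electronic energy in the gas phase. For the second single point, set against B3LYP-D3(BJ)/def2-SVP, M06-2X/def2-TZVP//B3LYP-D3(BJ)/def2-SVP raises the barrier, counted from the reactant at its lowest located minimum, by 7.2 kcal/mol, both in electronic energy in the gas phase. Moving on to the third, set against B3LYP-D3(BJ)/def2-SVP, PBE0-D3(BJ)/def2-SVP//B3LYP-D3(BJ)/def2-SVP raises the barrier, counted from the reactant at its lowest located minimum, by 5.6 kcal/mol, both in electronic energy in the gas phase. For the fourth, set against B3LYP-D3(BJ)/def2-SVP, PBE0-D3(BJ)/def2-TZVP//B3LYP-D3(BJ)/def2-SVP raises the barrier, counted from the reactant at its lowest located minimum, by 3.0 kcal/mol, both in electronic energy in the gas phase. And for the last one, set against B3LYP-D3(BJ)/def2-SVP, ωB97X-D/def2-TZVP//B3LYP-D3(BJ)/def2-SVP raises the barrier, counted from the reactant at its lowest located minimum, by 4.8 kcal/mol, both in electronic energy in the gas phase.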